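A four-membered ring that has to fall into two pieces. That was the forecaster's first thought on seeing `C[C@@H:7]1[NH:3][C:8](=O)[CH2:9]1`. I hold on to it and go through the drawing myself.

The ring atoms are C7, N3, C8 and C9. C7 carries the methyl group. C8 carries the carbonyl oxygen. C9 is a methylene. The products are `C[CH:7]=[CH2:9]` and `O=[C:8]=[NH:3]`. C7-N3 breaks. C9-C8 breaks. These two bonds lie across the ring from each other. C7-C9 rises to a double bond. C8-N3 rises to a double bond. No new link between atoms appears. The reacting atoms make a ring of four at the saddle point.

Now the forecast. The forecaster reasoned that stretching C7-N3 would leave positive or radical character on a secondary carbon. It reasoned that the methyl group would stabilize that character. It thought the nitrogen lone pair could begin to spread toward the carbonyl during this stretch. The bond from the methylene to the carbonyl carbon was expected to trail. So the forecaster expected C7-N3 to be the longer of the two at the saddle point, and it expected C9-C8 to be stretched but shorter.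

On the height, the forecaster argued that two sigma bonds would have to be paid for while the new pi bonds were built only partway. It expected the methyl group and the lone pair to take something off that cost. On the position, the forecaster assumed an energy cost for the overall reaction. It reasoned that both bonds should be largely gone before the new pi systems were in place. The saddle point should therefore sit late.

I turn to the calculation, geometry first. The ring starts with C7-N3 at 1.47 Å at the reactant end of the path and C9-C8 at 1.55 Å. The saddle point shows lengths of 1.85 Å for C9-C8 and 2.28 Å for C7-N3 at the transition state. It has a single imaginary frequency of 604i cm-1. The calculation also says that the path has a single stage.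

How far has each bond gone? I need a convention: charges are IAO charges and bond orders are Wiberg bond orders in the IAO basis, at B3LYP-D3(BJ)/def2-SVP. The calculation gives C7-N3 with a bond order of 0.19 at the transition state and C9-C8 with a bond order of 0.50. In terms of progress, C7-N3 has covered 81% of the way to its product bond order, and C9-C8 has covered 46% of the way to its product bond order. On the sequence, along the path C7-N3 changes before C9-C8. The growing bonds come next: the calculation finds C7-C9 with a bond order of 1.37 at the transition state and C8-N3 with a bond order of 1.59.

Where does the charge go? Nitrogen carries -0.36 e on N3 at the reactant end of the path and -0.60 e on N3 at the transition state. The methyl-bearing carbon carries 0.02 e on C7 at the reactant end of the path and 0.09 e on C7 at the transition state.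

Now the energies. The convention: energies are given in electronic energy at ωB97M-V/def2-TZVP//B3LYP-D3(BJ)/def2-SVP in the gas phase, unless something else is named, and a barrier is counted from the minimum at the reactant end of the path. The calculation gives a barrier of 52.1 kcal/mol in electronic energy above the minimum at the reactant end of the path at ωB97M-V/def2-TZVP//B3LYP-D3(BJ)/def2-SVP in the gas phase. The two ends of the path are set apart by a reaction energy of 12.4 kcal/mol in electronic energy between the minima at the two ends of the path at ωB97M-V/def2-TZVP//B3LYP-D3(BJ)/def2-SVP in the gas phase.

The verdicts, one by one. On the bond at nitrogen: the blind forecast of 2.25 Å for C7-N3 at the transition state came out 0.03 Å too short, which counts as a hit. On the bond at the carbonyl carbon: the forecast of 1.95 Å for C9-C8 came out 0.10 Å too long, which counts as a hit. On the position of the saddle point: the blind forecast that the transition state would be late holds: the transition state is late. On the height: the blind forecast of 52.0 kcal/mol for the barrier in electronic energy above the minimum at the reactant end of the path at ωB97M-V/def2-TZVP//B3LYP-D3(BJ)/def2-SVP in the gas phase came out 0.1 kcal/mol too low, which counts as a hit.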